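The forecaster could see the structures and the bonds that change, and it could see no number from any calculation. The step as drawn is `[H]/N=[C:3](/C)[N:2](N)[CH:7]=[C:4](C)C>>[H]/N=[C:3](/C)[C:4](C)(C)/[CH:7]=[N:2]/N`.

What do the structures say? On the left, C3 carries a methyl group and a doubly bonded nitrogen that bears one hydrogen. C3 is joined by a single bond to N2. N2 also carries an amino group and is joined to C7. C7 is doubly bonded to C4, and C4 carries two methyl groups. On the right, C3 is bonded to C4, C4 keeps its two methyl groups, and C7 is doubly bonded to N2, which keeps its amino group. N2-C3 breaks and C3-C4 forms. N2-C7 rises to a double bond, and C4-C7 drops to a single bond. C3 thus moves from N2 to C4, two atoms along the chain through C7. These four atoms, C3, N2, C7 and C4, form the ring at the transition state.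

How high should the barrier be? The forecaster reasoned that four atoms would have to hold partial bonds in one small ring. It argued that a plain suprafacial shift would be electronically disfavoured. The forecaster thought that the imine nitrogen on C3 would help somewhat, since C3 could then accept electron density from the enamine. The forecaster expected the amino group on N2 to support the imine character developing there. It expected a cost for making C4 a quaternary centre against two methyl groups, and it expected a further cost for losing the amidine conjugation at N2 in the transition state. The forecaster inferred a figure for the barrier from these helps and costs.

How long should the two bonds be at the transition state? The forecaster reasoned that a carbon-nitrogen single bond would naturally be shorter than a carbon-carbon bond. It reasoned that the four-centred geometry would force both bonds to be partial at once. The forecaster expected a stretched N2-C3 and a C3-C4 that would still be long.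

Where should the transition state stand between the two ends? The forecaster reasoned from the same picture that it would lie roughly midway between reactant and product.

Now the height of the climb. What follows is electronic energy at ωB97M-V/def2-TZVP on geometries from B3LYP-D3(BJ)/def2-SVP in the gas phase wherever nothing else is named, with each barrier counted from the minimum at the reactant end of the path. The step comes with a -2.4 kcal/mol reaction energy in electronic energy between the minima at the two ends of the path at ωB97M-V/def2-TZVP//B3LYP-D3(BJ)/def2-SVP in the gas phase. In the calculation, on the geometries optimised at B3LYP-D3(BJ)/def2-SVP, the saddle point's and those of the minima on both sides, the barrier in electronic energy above the minimum at the reactant end of the path in the gas phase comes to 68.0 kcal/mol at B3LYP-D3(BJ)/def2-SVP, 71.2 kcal/mol at M06-2X/def2-TZVP and 69.9 kcal/mol at ωB97M-V/def2-TZVP. The blind forecast of 39.0 kcal/mol for the barrier in electronic energy above the minimum at the reactant end of the path at ωB97M-V/def2-TZVP//B3LYP-D3(BJ)/def2-SVP in the gas phase was 30.9 kcal/mol too low.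

What motion crosses the saddle point? The optimised structure has a single imaginary frequency of 542i cm-1. C3-C4 makes up 73% of the stretching of the two forming and breaking bonds in the imaginary mode, and N2-C3 makes up 27% of the stretching of the two forming and breaking bonds in the imaginary mode.

And the lengths? Take the bond that breaks. The path opens with an N2-C3 distance of 1.41 Å at the reactant end of the path. Next comes an N2-C3 distance of 1.59 Å at the transition state. The forecast of 1.95 Å for N2-C3 was 0.36 Å too long.

Now the bond that forms. Its measure is a C3-C4 distance of 1.55 Å at the product end of the path. The transition state has a C3-C4 distance of 2.09 Å at the transition state. The forecast of 2.15 Å for C3-C4 was 0.06 Å too long, which counts as a hit.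

The remaining question needs a scale: the bond orders are of Wiberg's kind, in the IAO basis and the charges are IAO charges, at B3LYP-D3(BJ)/def2-SVP. How far have the changing bonds come? The transition state has a C3-C4 bond order of 0.43 at the transition state and an N2-C3 bond order of 0.73. Beside them stand an N2-C7 bond order of 1.64 and a C4-C7 bond order of 1.12. C3-C4 stands at 45% of its change in bond order, and N2-C3 stands at 33% of its change in bond order. On average the two forming and breaking bonds stand at 39% of their change in bond order, with a synchronicity of 0.85 at the transition state. The blind forecast that the transition state would be central does not hold: the saddle point is early.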